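Let us put the reactant on the board, `Oc1ccc(/[C:5](=[CH:1]/[CH:6]=[CH2:8])[CH:2]=[CH2:7])cc1`, and simply read it. C5 is the carbon that carries the hydroxyphenyl ring, with the hydroxyl group at the ring position opposite C5. From C5 two arms leave. One is a vinyl group, C2 and its methylene end C7. The other begins with the double bond to C1 and goes on through C6 to a second methylene end, C8. So we have a chain of six carbons, C7, C2, C5, C1, C6, C8, with three double bonds drawn in it, and the aryl group sits on an inner carbon of that chain, away from the two ends.

Now the product, `Oc1ccc([C:5]2=[CH:2][CH2:7][CH2:8][CH:6]=[CH:1]2)cc1`. The two methylene ends are joined: C8-C7 forms, and a six-membered carbocycle is closed. The rest is a relocation of double bonds. C8-C6 drops to a single bond, C6-C1 rises to a double bond, C1-C5 drops to a single bond, C5-C2 rises to a double bond, and C2-C7 drops to a single bond. The aryl group stays on C5, which is part of a double bond on both sides of the arrow. C7 and C8 end as the two saturated carbons of the new ring.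

What do we want to know? How high is the barrier to this ring closure, and how does that number depend on the level at which we evaluate it? For the convention: barriers are counted from the reactant at its lowest located minimum; unless something else is named they are given in electronic energy, in the gas phase, at B3LYP-D3(BJ)/def2-SVP. The saddle point and the minima on both sides are optimised at that level, and every other level is a single point on those structures.

We take the shifts before the barriers, one level after another. In electronic energy in the gas phase, the change from B3LYP-D3(BJ)/def2-SVP to PBE0-D3(BJ)/def2-SVP//B3LYP-D3(BJ)/def2-SVP lowers the barrier, counted from the reactant at its lowest located minimum, by 1.4 kcal/mol. Next on our board, in electronic energy in the gas phase, the change from B3LYP-D3(BJ)/def2-SVP to M06-2X/6-311+G(d,p)//B3LYP-D3(BJ)/def2-SVP raises the barrier, counted from the reactant at its lowest located minimum, by 2.2 kcal/mol.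

Then comes the third functional, with three basis sets. With the basis set of the geometry itself, in electronic energy in the gas phase, the change from B3LYP-D3(BJ)/def2-SVP to ωB97X-D/def2-SVP//B3LYP-D3(BJ)/def2-SVP raises the barrier, counted from the reactant at its lowest located minimum, by 1.6 kcal/mol. With the Pople-type basis set, in electronic energy in the gas phase, the change from B3LYP-D3(BJ)/def2-SVP to ωB97X-D/6-311+G(d,p)//B3LYP-D3(BJ)/def2-SVP raises the barrier, counted from the reactant at its lowest located minimum, by 2.5 kcal/mol. With the triple-zeta basis set, in electronic energy in the gas phase, the change from B3LYP-D3(BJ)/def2-SVP to ωB97X-D/def2-TZVP//B3LYP-D3(BJ)/def2-SVP raises the barrier, counted from the reactant at its lowest located minimum, by 2.8 kcal/mol.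

Now we can write the barriers themselves beside the arrow, one entry per level. As computed, with the saddle point and the minima on both sides kept as optimised at B3LYP-D3(BJ)/def2-SVP, the barrier in electronic energy above the reactant at its lowest located minimum in the gas phase comes to 26.8 kcal/mol at B3LYP-D3(BJ)/def2-SVP, 28.9 kcal/mol at M06-2X/6-311+G(d,p), 25.4 kcal/mol at PBE0-D3(BJ)/def2-SVP, 29.3 kcal/mol at ωB97X-D/6-311+G(d,p), 28.4 kcal/mol at ωB97X-D/def2-SVP and 29.5 kcal/mol at ωB97X-D/def2-TZVP.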